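The ring of atoms in which the bonds change, five atoms at the saddle point, can be read from the drawn reaction `C/[CH:9]=[S+:6]/[O-:3].FC(F)(F)[C:5]#[C:8]C(F)(F)F>>C[C@@H:9]1[S:6][O:3][C:8](C(F)(F)F)=[C:5]1C(F)(F)F`. The step drawn here, read from left to right, is a 1,3-dipolar cycloaddition of a sulfine (a thiocarbonyl oxide) to an alkyne. The sulfine `C/[CH:9]=[S+:6]/[O-:3]` is a chain of three atoms, C9, S6 and O3. C9 bears a methyl group and one hydrogen and is doubly bonded to S6. S6 carries a formal positive charge and is singly bonded to O3, which carries a formal negative charge, and the molecule as a whole is neutral. The alkyne `FC(F)(F)[C:5]#[C:8]C(F)(F)F` has a triple bond between C5 and C8, and each of these two carbons bears one trifluoromethyl group. The two ends of the alkyne carry the same group, and the labels alone tell C5 from C8. The atoms that take up new bonds are the two ends of the sulfine chain and the two alkyne carbons. Two bonds form: C9-C5 joins the carbon end of the sulfine to one alkyne carbon, and O3-C8 joins the oxygen end to the other. In the same step, C9-S6 drops to a single bond and C5-C8 drops to a double bond. S6-O3 is drawn as a single bond on both sides of the arrow. No atom is lost or gained in the step. The product `C[C@@H:9]1[S:6][O:3][C:8](C(F)(F)F)=[C:5]1C(F)(F)F` is a neutral five-membered ring closed by the two new bonds, with sulfur and oxygen as ring neighbours. S6 and O3 now bear no formal charge. C9 is now a stereocentre, drawn in one configuration, with its methyl group, its hydrogen, S6 and C5 as substituents. C8 now bears O3, and the ring double bond C5-C8 keeps one trifluoromethyl group on each carbon. In this class two molecules meet at the saddle point; level, geometries and harmonic frequencies: B3LYP-D3(BJ)/def2-SVP, gas phase; both barriers count from the separated molecules. Zero-point energy is what a molecule's vibrations keep at absolute zero; a barrier takes in its change from starting point to saddle point. In electronic energy 2.9 kcal/mol, with zero-point energy 3.8 kcal/mol: this reaction's correction comes to +0.9 kcal/mol. In the 615 reactions counted for this class the median correction is +1.0 kcal/mol, four in five from +0.7 kcal/mol to +1.3 kcal/mol. For a further reaction of the class: its electronic barrier plus 1.0 kcal/mol, margin 0.3 kcal/mol: enough in at least four of five counted reactions. Here: 2.9 kcal/mol plus 1.0 kcal/mol makes 3.9 kcal/mol, against 3.8 kcal/mol computed: 0.1 kcal/mol apart, inside the margin. A basis as small as def2-SVP describes oxidised sulfur poorly. B3LYP-D3(BJ)/def2-SVP puts this step's electronic barrier too low: on the same geometries ωB97M-V/def2-TZVP gives 12.8 kcal/mol.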